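What can be read off the drawing alone, before any calculation? To the forecaster, the structures and the list of changing bonds were open. Every number of the calculation was hidden from the forecaster.

The reaction as drawn is `C[N:4]1[C:6](=[O:1])[CH2:8][CH2:7]1>>[O+:1]#[C-:6].C/[N:4]=[CH:7]/[CH3:8]`. The reactant is a four-membered ring with a methyl group on its nitrogen and a carbonyl group in the ring. C8-C6 and N4-C6 break, so C6 leaves the ring with O1 as carbon monoxide, `[C-]#[O+]`. C7-H7 breaks and C8-H7 forms, which moves H7 from C7 to C8. N4-C7 rises to a double bond in the imine `C/C=N/C`.

Three things have to be settled: how high the barrier stands, how stretched the ring bonds are, and where on the path the transition state lies. The forecaster reasoned that the barrier would be governed by the cleavage of the amide bond and by the hydrogen migration. It thought that nitrogen lone-pair donation into the carbonyl would strengthen that amide bond. The forecaster reasoned that C8-C6 would have to be substantially broken before C8 could receive H7. It expected N4-C6 to be lengthened and still partly bonded. The forecaster reasoned that the nitrogen lone pair would hold on to the departing carbon until late. The forecaster judged that the transition state would sit in the middle of the path. It reasoned that bond breaking would be advanced and that the hydrogen shift and the carbon-oxygen triple bond would be only partly developed.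

What does the optimised saddle point look like? It carries a single imaginary frequency of 1109i cm-1. In that motion, C8-H7 makes up 74% of the stretching of the four forming and breaking bonds in the imaginary mode, and C7-H7 makes up 19% of the stretching of the four forming and breaking bonds in the imaginary mode.

How far has C8-C6 opened? The calculation has a C8-C6 distance of 1.54 Å at the reactant end of the path and a C8-C6 distance of 2.54 Å at the transition state. The forecast of 2.20 Å for C8-C6 is 0.34 Å shorter than the calculated value.

The amide bond is the next thing to check. For N4-C6 the optimised structure shows an N4-C6 distance of 1.38 Å at the reactant end of the path and an N4-C6 distance of 1.85 Å at the transition state. The forecast of 1.85 Å for N4-C6 is exactly the calculated value and counts as a hit.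

And the migrating hydrogen? Its old bond appears as a C7-H7 distance of 1.10 Å at the reactant end of the path and a C7-H7 distance of 1.23 Å at the transition state. Its new bond to C8 stands at a C8-H7 distance of 1.54 Å, set against a C8-H7 distance of 1.10 Å at the product end of the path.

Now the energies, and for those the terms must be fixed: the level is ωB97M-V/def2-TZVP//B3LYP-D3(BJ)/def2-SVP in the gas phase and the energies are given in electronic energy, unless something else is named; a barrier is counted from the minimum at the reactant end of the path. The two ends of the path come first, with a reaction energy in electronic energy between the minima at the two ends of the path at ωB97M-V/def2-TZVP//B3LYP-D3(BJ)/def2-SVP in the gas phase that comes to 12.1 kcal/mol. The climb to the saddle point comes out as a barrier of 97.5 kcal/mol in electronic energy above the minimum at the reactant end of the path at ωB97M-V/def2-TZVP//B3LYP-D3(BJ)/def2-SVP in the gas phase. The blind forecast of 80.0 kcal/mol for the barrier in electronic energy above the minimum at the reactant end of the path at ωB97M-V/def2-TZVP//B3LYP-D3(BJ)/def2-SVP in the gas phase lies 17.5 kcal/mol under the calculated value.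

What remains is the electronic state of the saddle point, and again the terms come ahead of the values: bond orders are Wiberg bond orders in the IAO basis and charges are IAO charges, at B3LYP-D3(BJ)/def2-SVP. For the departing carbon, the calculation sets a charge of 0.42 e on C6 at the reactant end of the path beside a charge of 0.12 e on C6 at the transition state. For the nitrogen, the pair is a charge of -0.19 e on N4 at the reactant end of the path and a charge of -0.28 e on N4 at the transition state.

How far has each bond come? C8-C6 has made 73% of its change in bond order, and N4-C6 has made 56% of its change in bond order. C7-H7 has made 38% of its change in bond order, and C8-H7 has made 31% of its change in bond order. The two bonds that end up multiple show a C6-O1 bond order of 2.19 and an N4-C7 bond order of 1.28.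

Where, then, does the saddle point stand on the path? On average the four forming and breaking bonds stand at 50% of their change in bond order, with a synchronicity of 0.80 at the transition state. The blind forecast that the transition state would be central holds: this is a central transition state.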